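Exam question: for the step `c1c(cccc1)CN(S(=O)(c1ccc(OC)cc1)=O)c1c(C(NO)=O)csc1[C:6]#[CH:7].C(c1ccc(F)cc1)[N:8]=[N+:5]=[N-:4]>>COc1ccc(S(=O)(N(Cc2ccccc2)c2c(C(NO)=O)csc2-[c:6]2[n:4][n:5][n:8]([cH:7]2)Cc2ccc(F)cc2)=O)cc1`, how high is the barrier and how long are the two forming bonds at the transition state?

On seeing the structures the forecaster thought that both new bonds would form in a single step. The forecaster saw the drawings, the changing bonds, the method and what was asked, and no number. This is a cycloaddition of an azide to a terminal alkyne that gives the 1,4-triazole. In the substrate C6 carries the thiophene ring and C7 carries the terminal hydrogen. In the azide N8 carries the fluorobenzyl group and N4 is the terminal nitrogen. The new bonds are C7-N8 and C6-N4.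

The forecaster reasoned that the azide would have to bend and the alkyne would have to distort before much bonding was recovered. The forecaster thought that the thiophene would polarise the triple bond only modestly. The remote fluorine should have little effect. The forecaster expected a barrier close to that of simple alkyl azides with aryl alkynes. The forecaster argued that the large substrate could hold the azide through dispersion contacts and through contacts with its hydroxamic acid group. It reasoned that some of these contacts would be lost at the transition state, which would add a penalty. It judged that other contacts could persist. From these points the forecaster inferred one figure for the barrier.

The forecaster reasoned that approach to C6 would be hindered by the thiophene ring and its sulfonamide neighbour. It expected C7 to be open. The forecaster concluded that C7-N8 would be the shorter forming bond at the saddle point and that C6-N4 would be the longer one.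

Both geometries and energies were taken from a neural network potential, OrbMol v2. The potential imitates ωB97M-V/def2-TZVPD. A small network trained on related steps at the potential's target DFT level corrected both geometries and energies. Values are gas-phase electronic energy, counted from the complex of both partners. For this step the computation finds a 26.7 kcal/mol barrier. The blind forecast of 22.0 kcal/mol for the barrier proved 4.7 kcal/mol too low. The same step carries an energy change of -70.2 kcal/mol, between the minima at either end. Only one starting arrangement and conformer of the partners was followed.

Wiberg bond orders and charges are those of GFN2-xTB. At the transition state the forming bonds show a bond order of 0.27 for C7-N8 at the saddle and a bond order of 0.23 for C6-N4. Beside them stand a bond order of 2.50 for C7-C6, a bond order of 1.47 for N8-N5 and a bond order of 2.10 for N5-N4. In the product the new bonds have C7-N8 at 1.35 Å at the product end and C6-N4 at 1.36 Å at the path's product end.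

The optimised saddle point shows C7-N8 measuring 2.10 Å in the transition state. The forecast of 2.11 Å for C7-N8 ended up 0.01 Å too long. The same saddle point shows C6-N4 of length 2.21 Å in the transition state. The forecast of 2.27 Å for C6-N4 came out 0.06 Å too long.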